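Let us put on the board what the forecaster could see, and what not. It had the structures, the list of bonds that change, the method and the medium. It had no number from the calculation. The starting material is `O=[c:4]1[o:2][n:5][n:7][nH:1]1`, a ring of five atoms: C4, O2, N5, N7 and N1, with an exocyclic oxygen on C4 and a hydrogen on N1. The products are `[N-:5]=[N+:7]=[NH:1]` and `O=[C:4]=[O:2]`. We can read the bookkeeping straight off the drawing. C4-N1 breaks. N5-O2 breaks. No new bond is made between the fragments, so the ring simply comes apart into a chain of three nitrogens and a triatomic piece built on C4.

Now the reasoning from the structures alone. The forecaster reasoned that N5-O2 should be the weak link of the ring, a single bond between two electronegative atoms whose lone pairs would repel each other. It expected this bond to be strongly stretched at the transition state. The forecaster thought of C4-N1 as an amide-like bond that should be strengthened by conjugation of the lone pair on N1 with the carbonyl group. It therefore expected C4-N1 to stretch by a smaller amount. On the barrier, the forecaster argued that delocalisation in the ring and the partial breaking of the amide-like bond should cost energy. It also held that the weak link and the pull toward two stable small molecules should keep that cost in check. On the position, the forecaster reasoned that both bonds would have to stretch before the product pi systems are established, so the transition state should sit midway along the change.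

Now we move to the other side of the board, geometry before energy. At the start we have C4-N1 measuring 1.39 Å at the reactant end of the path and N5-O2 measuring 1.41 Å. The saddle point shows C4-N1 at 1.60 Å and N5-O2 at 2.08 Å at the transition state, and it carries a single imaginary frequency of 425i cm-1. What moves in that mode? In the calculation, N5-O2 makes up 62% of the stretching of the two breaking bonds in the imaginary mode, and C4-N1 makes up 38% of the stretching of the two breaking bonds in the imaginary mode.

Lengths are one way of asking how much of each bond is left, and bond orders are another. A word on terms: by bond order is meant the Wiberg bond order in the IAO basis, by charge the IAO charge, at B3LYP-D3(BJ)/def2-SVP. With that settled, the calculation gives a bond order of 0.69 for C4-N1 at the transition state and a bond order of 0.36 for N5-O2. Expressed as progress, N5-O2 has made 65% of its change in bond order, while C4-N1 has made 36% of its change in bond order. For the pair, the two breaking bonds have made 50% of their change in bond order on average. The calculation also gives a synchronicity of 0.72 at the transition state, and along the path the bonds change in one stage.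

The bonds that stay in the fragments have their own entries. The calculation gives a bond order of 1.47 for C4-O2 at the transition state, a bond order of 2.20 for N7-N5 and a bond order of 1.31 for N1-N7. And where does charge go while the ring opens? For the ring oxygen the calculation gives -0.22 e on O2 at the reactant end of the path and -0.41 e on O2 at the transition state. For the carbon it gives 0.54 e on C4 at the reactant end of the path and 0.58 e on C4 at the transition state.

Only now do we need energies, so we fix the convention: the level is M06-2X/def2-TZVP//B3LYP-D3(BJ)/def2-SVP in the gas phase and the energies are given in electronic energy, unless something else is named; a barrier is counted from the minimum at the reactant end of the path. For the climb out of the ring the calculation gives a 21.8 kcal/mol barrier in electronic energy above the minimum at the reactant end of the path at M06-2X/def2-TZVP//B3LYP-D3(BJ)/def2-SVP in the gas phase. For the whole step it gives a reaction energy of -22.5 kcal/mol in electronic energy between the minima at the two ends of the path at M06-2X/def2-TZVP//B3LYP-D3(BJ)/def2-SVP in the gas phase.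

That leaves us to go through the guesses one at a time. On the energy: the blind forecast of 29.0 kcal/mol for the barrier in electronic energy above the minimum at the reactant end of the path at M06-2X/def2-TZVP//B3LYP-D3(BJ)/def2-SVP in the gas phase came out 7.2 kcal/mol too high. On the amide-like bond: the blind forecast of 1.78 Å for C4-N1 at the transition state came out 0.18 Å too long. On the nitrogen-oxygen bond: the forecast of 1.95 Å for N5-O2 came out 0.13 Å too short, which counts as a hit. On where the saddle point sits: the blind forecast that the transition state would be central holds: this is a central transition state.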